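Bonds to make and break in `[NH:4]=[CH2:1].C=[C:3](N(C)N)[NH2:8]>>C=[C:3](N(C)N)[CH2:1][NH:4][NH2:8]`: C1-C3 and N4-N8 form, C3-N8 breaks, and C1-N4 drops to a single bond.

In this step a carbon-carbon bond forms, a nitrogen-nitrogen bond forms, a carbon-nitrogen bond breaks and a carbon-nitrogen double bond becomes a single bond; the steps of its class, steps that start from two molecules, taken from a public data set and computed anew, all share this pattern of bonds between the same elements.

Membership goes by the changing bonds and by which of them share an atom, not by what else the molecules bear; the largest member has 10 non-hydrogen atoms.

The imine `[NH:4]=[CH2:1]` has hydrogens alone as substituents: C1 is a methylene carbon, N4 carries one hydrogen, and the double bond joins the two. The other molecule, `C=[C:3](N(C)N)[NH2:8]`, is an alkene with a terminal methylene on C3. C3 bears two nitrogens. One is N8, an amino nitrogen with two hydrogens and C3 as its one neighbour. The other carries a methyl group and an amino group of its own. Each reactant brings one carbon and one nitrogen to the reaction, directly bonded to each other: C1 and N4 from the imine, C3 and N8 from the alkene. At the saddle point the reacting atoms C1, C3, N8 and N4 form a ring of four atoms. In the product `C=[C:3](N(C)N)[CH2:1][NH:4][NH2:8]`, C3 bears C1 where it bore N8, C1 is a methylene carbon between C3 and N4, and N4 bears one hydrogen and N8, which ends the new chain as an amino nitrogen.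

Measured from the separated molecules, the two barriers share one level, B3LYP-D3(BJ)/def2-SVP in the gas phase, which also gave geometries and harmonic frequencies; in this class two molecules meet at the saddle point.

A barrier with zero-point energy is the electronic barrier plus the change in the energy that vibrations retain at absolute zero.

This step's barrier: 81.7 kcal/mol in electronic energy, 82.7 kcal/mol with zero-point energy; the correction is +1.0 kcal/mol.

+0.7 kcal/mol is the median correction over 44 of the class's steps, and 0.0 kcal/mol to +1.3 kcal/mol holds four in five of them; the step told here lies inside that range.

A margin of 0.7 kcal/mol around the electronic barrier plus 0.7 kcal/mol took in at least four in five of these steps: keep it for a further step.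

81.7 kcal/mol plus 0.7 kcal/mol makes 82.4 kcal/mol; computed: 82.7 kcal/mol; the gap, 0.3 kcal/mol, lies inside the margin.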